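At the reactant end of the path every bond stands as drawn, and the reaction to read is `C[C@@:3](N)(C[N:1]=[C:5](N)N)[OH:2]>>C[C@@:3]1(N)C[N:1]1[C:5](N)(N)[OH:2]`. Start with the left side. C3 carries a methyl group, an amino group, the hydroxyl oxygen O2 and a methylene group. That methylene group leads on to N1, and N1 is joined by a double bond to C5, which carries two amino groups. Now the right side. C3, the methylene carbon and N1 are closed into a three-membered ring, and O2 stands on C5 with its hydrogen. C5 now has four single bonds, to the two amino groups, to N1 and to O2.

So the oxygen has changed carbons, and the nitrogen has picked up a new one. Read off the drawings, C5-O2 forms, C3-N1 forms, C3-O2 breaks and C5-N1 drops to a single bond. Two bonds form and one breaks. The methyl group and the three amino groups stay where they are. At the transition state the reacting atoms C3, O2, C5 and N1 make up a ring of four atoms.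

Anyone deciding what to make of this step has a short list of questions. Where does the transition state lie? How high is it? Do the bonds change together or one after the other? Is there an intermediate on the way that a chemist could hope to catch?

What follows is electronic energy at B3LYP-D3(BJ)/def2-SVP in the gas phase wherever nothing else is named, with each barrier counted from the minimum at the reactant end of the path. For the bonds, by bond order is meant the Wiberg bond order in the IAO basis.

Three distances are worth watching as the path runs: O2 to C5, O2 to C3 and N1 to C3. At 25% of the stretch of the path in which the bonds change the electronic energy at B3LYP-D3(BJ)/def2-SVP in the gas phase is 61.5 kcal/mol above the minimum at the reactant end of the path, with C3-N1 at 2.42 Å (bond order 0.05), C5-O2 at 1.65 Å (0.60), C3-O2 at 2.05 Å (0.34).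

The next place to look is the top of the climb. The transition state lies at 43% of the stretch of the path in which the bonds change. Judged by how far the bond changes have come, the transition state is late. The climb to it is a barrier in electronic energy above the minimum at the reactant end of the path at B3LYP-D3(BJ)/def2-SVP in the gas phase that comes to 63.4 kcal/mol. Beside it stands a barrier in electronic energy above the minimum at the reactant end of the path at ωB97M-V/def2-TZVP//B3LYP-D3(BJ)/def2-SVP in the gas phase that comes to 62.3 kcal/mol.

Which bonds are in front at that structure? C5-O2 is further along than C3-N1 at the transition state, and at the transition state, C3-O2 and C5-O2 are about equally far along.

Now for the order over the whole path. What do the two bonds of the oxygen do, and where does the ring bond stand against them? Along the path C5-O2 and C3-O2 change together. Along the path C5-O2 changes before C3-N1, and along the path C3-N1 lags behind C3-O2. As for places on the path, C5-O2 reaches half of its change at 20% of the stretch of the path in which the bonds change, and C3-O2 reaches half of its change at 20% of that stretch. For the ring bond, C3-N1 reaches half of its change at 79% of that stretch.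

And the intermediate? The path runs in two stages through a single transition state, with no minimum between them.

What remains to look at is the pair N1 and C3, which closes the three-membered ring. At 75% of the stretch of the path in which the bonds change the electronic energy at B3LYP-D3(BJ)/def2-SVP in the gas phase is 57.1 kcal/mol above the minimum at the reactant end of the path, with C3-N1 at 2.13 Å (bond order 0.42), C5-O2 at 1.45 Å (0.88), C3-O2 at 2.80 Å (0.01). The point at 75% of that stretch is not the path's end: its energy stands 24.4 kcal/mol above the minimum at the product end of the path. The step as a whole has a 32.7 kcal/mol reaction energy in electronic energy between the minima at the two ends of the path at B3LYP-D3(BJ)/def2-SVP in the gas phase.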